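`C1CCN(/[CH:9]=[CH:7]/[O:2][CH2:3][CH:5]=[CH2:4])C1`

A: Begin with the bonds. C9-C4 forms and O2-C3 breaks. That turns `C1CCN(/[CH:9]=[CH:7]/[O:2][CH2:3][CH:5]=[CH2:4])C1` into `C1CCN([C@@H:9]([CH2:4][CH:5]=[CH2:3])[CH:7]=[O:2])C1`.

B: And the bonds between them?

A: Read them off the drawn structures. C7-O2 rises to a double bond, and C3-C5 rises to a double bond. C9-C7 drops to a single bond, and C5-C4 drops to a single bond. The pyrrolidine nitrogen stays on C9 throughout, and C9 becomes a stereocentre in the aldehyde.

B: What shape does the saddle point take?

A: The reacting atoms form a ring of six atoms there, a chair. The saddle point and the minima on both sides were optimised at B3LYP-D3(BJ)/def2-SVP in the gas phase. Every other level is a single point on those geometries.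

B: Then two things are open. How high is the barrier at the level of the geometries? By how much does the number differ once another level is applied to the same structures?

A: The convention comes ahead of any energy: what follows is electronic energy at B3LYP-D3(BJ)/def2-SVP in the gas phase wherever nothing else is named, with each barrier counted from the reactant at its lowest located minimum.

B: Shifts ahead of absolute values, please. Start with the levels that share a name with the geometry's own.

A: For the plain variant with the Pople basis, set against B3LYP-D3(BJ)/def2-SVP, B3LYP/6-31G(d)//B3LYP-D3(BJ)/def2-SVP raises the barrier, counted from the reactant at its lowest located minimum, by 2.3 kcal/mol, both in electronic energy in the gas phase.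

B: And with the triple-zeta basis?

A: There, set against B3LYP-D3(BJ)/def2-SVP, B3LYP-D3(BJ)/def2-TZVP//B3LYP-D3(BJ)/def2-SVP lowers the barrier, counted from the reactant at its lowest located minimum, by 1.6 kcal/mol, both in electronic energy in the gas phase.

B: Now the other names.

A: Taking them in turn, set against B3LYP-D3(BJ)/def2-SVP, M06-2X/6-31G(d)//B3LYP-D3(BJ)/def2-SVP raises the barrier, counted from the reactant at its lowest located minimum, by 7.8 kcal/mol, both in electronic energy in the gas phase. Next, set against B3LYP-D3(BJ)/def2-SVP, PBE0-D3(BJ)/def2-SVP//B3LYP-D3(BJ)/def2-SVP raises the barrier, counted from the reactant at its lowest located minimum, by 3.3 kcal/mol, both in electronic energy in the gas phase. Finally, set against B3LYP-D3(BJ)/def2-SVP, ωB97X-D/def2-SVP//B3LYP-D3(BJ)/def2-SVP raises the barrier, counted from the reactant at its lowest located minimum, by 8.2 kcal/mol, both in electronic energy in the gas phase.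

B: Five shifts, each counted from the same starting level. Which barriers stand behind them?

A: In the same order of levels, with the saddle point and the minima on both sides kept as optimised at B3LYP-D3(BJ)/def2-SVP, the barrier in electronic energy above the reactant at its lowest located minimum in the gas phase comes to 20.1 kcal/mol at B3LYP-D3(BJ)/def2-SVP, 22.4 kcal/mol at B3LYP/6-31G(d), 18.5 kcal/mol at B3LYP-D3(BJ)/def2-TZVP, 27.9 kcal/mol at M06-2X/6-31G(d), 23.4 kcal/mol at PBE0-D3(BJ)/def2-SVP and 28.3 kcal/mol at ωB97X-D/def2-SVP.

B: What does the other side of the step look like, from reactant to aldehyde?

A: For the geometry's own level the calculation finds a reaction energy in electronic energy between the separate, relaxed molecules of the two sides at B3LYP-D3(BJ)/def2-SVP in the gas phase that comes to -14.0 kcal/mol.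

B: And with the triple-zeta basis?

A: The single points yield a reaction energy in electronic energy between the separate, relaxed molecules of the two sides at B3LYP-D3(BJ)/def2-TZVP//B3LYP-D3(BJ)/def2-SVP in the gas phase that comes to -15.1 kcal/mol.

B: One of the other names as well?

A: The computed value is a reaction energy in electronic energy between the separate, relaxed molecules of the two sides at M06-2X/6-31G(d)//B3LYP-D3(BJ)/def2-SVP in the gas phase that comes to -16.5 kcal/mol.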